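How does this step build its ring, and where along the path does the transition state lie: `Cl[C:6]([CH:1]=[C:7]=[O:3])=[O:2].FC(F)(F)[C:9]#[CH:8]>>FC(F)(F)[c:9]1[o:2][c:6](Cl)[cH:1][c:7](=[O:3])[cH:8]1`?

Let us begin with what the drawing shows. In `Cl[C:6]([CH:1]=[C:7]=[O:3])=[O:2]`, C6 carries the chlorine and the doubly bonded oxygen O2. C1 carries one hydrogen and links C6 to the ketene carbon C7, which is doubly bonded to O3. In `FC(F)(F)[C:9]#[CH:8]`, C9 carries the trifluoromethyl group, C8 carries the terminal hydrogen, and a triple bond joins the two. Two bonds form, C7-C8 and O2-C9. The drawn product `O=c1cc(Cl)oc(C(F)(F)F)c1` holds a six-membered ring.

As drawn, from left to right, this step is a [4+2] cycloaddition of an alpha-oxoketene with an alkyne to a 4H-pyran-4-one.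

Before any calculation, one would reason from these structures as a forecaster did. The forecaster reasoned that the ketene carbon C7 would be a strong electrophile and that O2 would be the nucleophilic end. It reasoned that the trifluoromethyl group would draw density from C9, so C9 should accept electrons and C8 should reach for C7, but this polarity is probably mistaken, as that group usually makes the far carbon, C8, the electrophilic end of the alkyne. The forecaster expected C7-C8 to change ahead of O2-C9 because the ketene carbon should be the stronger electrophile. The forecaster reasoned that a zwitterion beside the trifluoromethyl group would be no resting point, so the path should run in one stage. The forecaster expected a central transition state. The forecaster reasoned that the alkyne would be a sluggish partner for this ketene, and it guessed a figure for the barrier above the complex.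

Now we can turn to the calculation. The level is B3LYP-D3(BJ)/def2-SVP in the gas phase and the energies are given in electronic energy, unless something else is named; a barrier is counted from the complex of the two partners. Bond orders are Wiberg bond orders in the IAO basis.

Look at the atom pairs O2 with C9 and C7 with C8: at 3% of the stretch of the path in which the bonds change the electronic energy at B3LYP-D3(BJ)/def2-SVP in the gas phase is 15.0 kcal/mol above the complex of the two partners, with O2-C9 at 2.35 Å (bond order 0.05), C7-C8 at 2.49 Å (0.07).

Where does the transition state lie? The transition state lies at 35% of the stretch of the path in which the bonds change. On its position, the blind forecast that the transition state would be central does not hold: judged by how far the bond changes have come at the transition state, 25% on average (under 40% early, over 60% late), the transition state is early; the per cent of the stretch says where it lies on the way, which is another measure.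

How high is the barrier? The calculation gives a barrier in electronic energy above the complex of the two partners at ωB97M-V/def2-TZVP//B3LYP-D3(BJ)/def2-SVP in the gas phase that comes to 28.7 kcal/mol. Beside it stands a barrier in electronic energy above the complex of the two partners at B3LYP-D3(BJ)/def2-SVP in the gas phase that comes to 22.2 kcal/mol. The blind forecast of 23.0 kcal/mol for the barrier in electronic energy above the complex of the two partners at B3LYP-D3(BJ)/def2-SVP in the gas phase lies 0.8 kcal/mol over the calculated value and counts as a hit.

Return to O2, C9, C7 and C8: at 35% of the stretch of the path in which the bonds change the electronic energy at B3LYP-D3(BJ)/def2-SVP in the gas phase is 22.2 kcal/mol above the complex of the two partners, with O2-C9 at 2.13 Å (bond order 0.20), C7-C8 at 2.09 Å (0.32). At 35% of that stretch the path is not yet at its end: the energy there lies 71.4 kcal/mol above the minimum at the product end of the path. The step has a -49.2 kcal/mol reaction energy in electronic energy between the minima at the two ends of the path at B3LYP-D3(BJ)/def2-SVP in the gas phase.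

And do the two new bonds change together or one after the other? C7-C8 is half changed at 48% of the stretch of the path in which the bonds change. O2-C9 is half changed at 59% of that stretch. For the sequence, the blind forecast that C7-C8 would change before O2-C9 along the path has the numbers leaning its way: they put C7-C8 ahead, though not by enough on every measure for a firm call. The forecast that the path would run in one stage holds: the path runs in one stage.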